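What has to happen for this open cation to become a ring, and what does the path look like?

Start with the bonds to be made and broken, and read them off the step as drawn, `CC(C)(C)[C:8](=[CH2:4])[C:5](=[OH+])[C:7](C(F)(F)F)=[CH2:2]>>CC(C)(C)[C+:8]1[CH2:4][CH2:2][C:7](C(F)(F)F)=[C:5]1O`. One bond forms: C4-C2. None of the drawn bonds breaks. Other bonds change their drawn order. C4-C8 drops to a single bond. C7-C2 drops to a single bond. C5-C7 rises to a double bond. The bond from C5 to the oxygen drops to a single bond.

Now walk along the chain of the reactant. C5 stands in the middle and carries the oxygen, and that oxygen holds a hydrogen and the formal positive charge. On one side of C5 stands C8, which bears the tert-butyl group and is double-bonded to the methylene end C4. On the other side stands C7, which bears the trifluoromethyl group and is double-bonded to the methylene end C2. So C4 and C2 are the two outer carbons of the chain, and joining them closes it on itself.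

The product holds a five-membered ring. Its atoms run C8, C4, C2, C7, C5 and back to C8. C4 and C2 are now methylene groups of that ring, C5 carries a hydroxyl group and is double-bonded to C7, and the formal positive charge stands on C8, the carbon with the tert-butyl group.

The step drawn here, read from left to right, is a Nazarov cyclisation.

Two conventions hold for everything that carries a number. For the energies, unless something else is named, an energy here is an electronic energy at B3LYP-D3(BJ)/def2-SVP in the gas phase, and a barrier is counted from the minimum at the reactant end of the path. For the bonds, by bond order is meant the Wiberg bond order in the IAO basis.

The path has a single stage. Follow it from the reactant end, with your eye on C4 and C2. How far apart do C4 and C2 stand on the way up, and at what energy? In the calculation, at 25% of the stretch of the path in which the bonds change the electronic energy at B3LYP-D3(BJ)/def2-SVP in the gas phase is 10.5 kcal/mol above the minimum at the reactant end of the path, with C4-C2 at 2.42 Å (bond order 0.18).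

Now turn to the saddle point itself. Where does the transition state lie? The transition state lies at 44% of the stretch of the path in which the bonds change. How far has the bond change come there? Judged by how far the bond change has come at the transition state, 36% (under 40% early, over 60% late), the transition state is early; the per cent of the stretch says where it lies on the way, which is another measure. At what place on the path does C4-C2 reach the midpoint of its change? C4-C2 reaches half of its change at 54% of the stretch of the path in which the bonds change. How high is the barrier? The calculation gives a barrier in electronic energy above the minimum at the reactant end of the path at B3LYP-D3(BJ)/def2-SVP in the gas phase that comes to 13.2 kcal/mol. Beside it stands a barrier in electronic energy above the minimum at the reactant end of the path at ωB97M-V/def2-TZVP//B3LYP-D3(BJ)/def2-SVP in the gas phase that comes to 14.2 kcal/mol.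

Turn once more to C4 and C2. On the computed path, at 75% of the stretch of the path in which the bonds change the electronic energy at B3LYP-D3(BJ)/def2-SVP in the gas phase is 2.0 kcal/mol above the minimum at the reactant end of the path, with C4-C2 at 1.79 Å (bond order 0.80). The point at 75% of that stretch is not the path's end: its energy stands 19.0 kcal/mol above the minimum at the product end of the path. The step has a -17.0 kcal/mol reaction energy in electronic energy between the minima at the two ends of the path at B3LYP-D3(BJ)/def2-SVP in the gas phase.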